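`[F:6][C:5][F:9].COc1ccccc1C(C)(C)[C:8]#[CH:4]>>COc1ccccc1C(C)(C)[C:8]1=[CH:4][C:5]1([F:6])[F:9]`

`[F:6][C:5][F:9].CC(C)(c1cccc(C#N)c1)[C:8]#[CH:4]>>CC(C)(c1cccc(C#N)c1)[C:8]1=[CH:4][C:5]1([F:6])[F:9]`

The two reactions shown share their class: either one, taken from left to right as drawn, is an addition of a singlet carbene to an alkyne (a cyclopropene forms).

The two reactions differ in one group on the benzene ring: the 2-methoxyphenyl member carries a methoxy group there, the 3-cyanophenyl member a cyano group. On the left-hand side of each reaction stand two separate molecules. One is difluorocarbene, whose carbon C5 bears the fluorine atoms F6 and F9 and nothing else. The other is a terminal alkyne: C4 carries hydrogen, C4-C8 is a triple bond, and C8 is joined to a carbon that bears two methyl groups and the benzene ring. On the right-hand side stands one molecule, a cyclopropene, in which C4, C5 and C8 make up a three-membered ring. Two bonds form, the same in both members: C5-C4 and C5-C8. C4-C8 is drawn as a double bond on the right-hand side, and no drawn bond is gone. The changed group stands on none of C4, C5 and C8 and on no atom next to them, at the same ring position on both sides of its reaction. In the 2-methoxyphenyl member, the methoxy oxygen is bonded to the ring carbon adjacent to the point of attachment, with three carbons lying between that oxygen and C8. In the 3-cyanophenyl member, one ring carbon separates the point of attachment from the ring carbon bearing the cyano group, with four carbons lying between the cyano carbon and C8.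

One definition serves both members: right-hand side less left-hand side, taken between the separate, relaxed molecules of the two sides; which member has the lower, that is the more negative, reaction energy is said only for differences above 1.0 kcal/mol; neither the kind of energy nor the medium changes: each number is an electronic reaction energy in the gas phase; the four numbers rest on the structures optimised at B3LYP-D3(BJ)/def2-SVP.

At B3LYP-D3(BJ)/def2-SVP, -60.1 kcal/mol is computed as the reaction energy of the 2-methoxyphenyl member, -58.6 kcal/mol as that of the 3-cyanophenyl member; the two differ by 1.5 kcal/mol, with the 2-methoxyphenyl member the lower.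

The 2-methoxyphenyl member's reaction energy at B3LYP-D3(BJ)/def2-TZVP amounts to -51.3 kcal/mol, the 3-cyanophenyl member's to -50.0 kcal/mol: the 2-methoxyphenyl member is lower in reaction energy by 1.3 kcal/mol.

Subtracting the 2-methoxyphenyl member's reaction energy from the 3-cyanophenyl member's gives the energy of a formal exchange: the 3-cyanophenyl member's reaction forwards, the 2-methoxyphenyl member's backwards.

The 2-methoxyphenyl member's reaction energy shifts by +8.8 kcal/mol between B3LYP-D3(BJ)/def2-SVP and B3LYP-D3(BJ)/def2-TZVP; the 3-cyanophenyl member's shifts by +8.6 kcal/mol; the difference reads +1.5 kcal/mol at B3LYP-D3(BJ)/def2-SVP and +1.3 kcal/mol at B3LYP-D3(BJ)/def2-TZVP and so changes by 0.2 kcal/mol.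

For this class the count runs over 249 pairs, which draw on 147 reactions: the median shift of a reaction energy is 8.6 kcal/mol in size, the median change of a difference 0.4 kcal/mol; eight in ten differences change by 1.0 kcal/mol or less; 101 pairs can be ranked at B3LYP-D3(BJ)/def2-SVP, and at B3LYP-D3(BJ)/def2-TZVP the ranking is unchanged in 60, reversed in none and lost, as too close, in 41; the pairs counted for the class include this pair.

Given a further pair from this class, take the difference at B3LYP-D3(BJ)/def2-TZVP to be its value at B3LYP-D3(BJ)/def2-SVP: within 1.0 kcal/mol of that value eight times out of ten; the lower member stays the lower in 60 of 101 pairs that can be ranked; one reaction energy alone shifts by 8.6 kcal/mol in the median, at least double the 0.4 kcal/mol of a difference; the counts compare one setting with the other and give no verdict on either level.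

Held against that rule, this pair's difference changes by 0.2 kcal/mol, within the rule's 1.0 kcal/mol; at B3LYP-D3(BJ)/def2-SVP as at B3LYP-D3(BJ)/def2-TZVP, the lower reaction energy belongs to the 2-methoxyphenyl member.

How often such an estimate holds was counted on some computed cases of the class; for further cases it may hold less often.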